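What happens, bond by bond, along the path from the two reactants to the ring, where does the transition state lie, and how high is the barrier?

The answer starts at the reactant end of the path, where the atoms stand as drawn on the left: `C[C:6](=[O:8])[C:7](C(F)(F)F)=[C:9]=[O:3].C[C:10]#[CH:4]>>C[c:6]1[o:8][cH:4][c:10](C)[c:9](=[O:3])[c:7]1C(F)(F)F`.

As drawn, from left to right, this step is a [4+2] cycloaddition of an alpha-oxoketene with an alkyne to a 4H-pyran-4-one.

In the first reactant, C6 carries a methyl group and the carbonyl oxygen O8. C6 is joined to C7, which carries the trifluoromethyl group, and C7 is joined to C9, the ketene carbon, which bears O3. That gives a chain of four atoms, O8, C6, C7 and C9, open at both ends. In the second reactant, C4 bears a hydrogen and C10 a methyl group, with a triple bond between them.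

Two bonds form: O8-C4 and C9-C10. They join the ends of the chain to the two alkyne carbons. The product `C[c:6]1[o:8][cH:4][c:10](C)[c:9](=[O:3])[c:7]1C(F)(F)F` has a six-membered ring holding one oxygen atom. O3 stays outside the ring as a carbonyl oxygen on C9, and the methyl and trifluoromethyl groups stay on their carbons. Inside the ring, C6-C7 rises to a double bond, O8-C6 drops to a single bond and C7-C9 drops to a single bond. C4-C10, a triple bond as drawn on the left, is a double bond in the ring.

Now the energies and the bonds along the path. What follows is electronic energy at B3LYP-D3(BJ)/def2-SVP in the gas phase wherever nothing else is named, with each barrier counted from the complex of the two partners. The bond orders are of Wiberg's kind, in the IAO basis and the charges are IAO charges.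

Where does the transition state lie? The transition state comes at 35% of the stretch of the path in which the bonds change.

How high does it stand? The step has a barrier in electronic energy above the complex of the two partners at B3LYP-D3(BJ)/def2-SVP in the gas phase that comes to 22.3 kcal/mol. Beside it stands a barrier in electronic energy above the complex of the two partners at ωB97M-V/def2-TZVP//B3LYP-D3(BJ)/def2-SVP in the gas phase that comes to 28.2 kcal/mol.

The atoms to look at there are O8, C4, C9 and C10: at 35% of the stretch of the path in which the bonds change the electronic energy at B3LYP-D3(BJ)/def2-SVP in the gas phase is 22.3 kcal/mol above the complex of the two partners, with O8-C4 at 2.19 Å (bond order 0.19), C9-C10 at 2.05 Å (0.36).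

How far have the two forming bonds come at that point? The two forming bonds have made 26% of their change in bond order at the transition state, on average: by that measure (under 40% early, over 60% late) it is early; where it lies on the way, in per cent of the stretch, is another measure. Along the path the bonds change in one stage.

Then the same atoms, O8, C4, C9 and C10: at 77% of the stretch of the path in which the bonds change the electronic energy at B3LYP-D3(BJ)/def2-SVP in the gas phase is 10.5 kcal/mol below the complex of the two partners, with O8-C4 at 1.73 Å (bond order 0.80), C9-C10 at 1.57 Å (0.91).

At 77% of that stretch the path is not yet at its end: the energy there lies 45.4 kcal/mol above the minimum at the product end of the path. The calculation finds a reaction energy in electronic energy between the minima at the two ends of the path at B3LYP-D3(BJ)/def2-SVP in the gas phase that comes to -55.9 kcal/mol.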